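`O=[C:8]1[O:9][C@H:2]2[CH:7]=[CH:11][C@:3]1(C(F)(F)F)[CH:6]=[C:5]2C(F)F`

Student: What happens to this bicyclic lactone when it loses carbon dioxide, and how high is the barrier?

Tutor: Start with the atoms as drawn. C3 carries the trifluoromethyl group and is bonded to the carbonyl carbon C8. C2 carries a hydrogen and the ring oxygen O9, and its neighbour C5 carries the difluoromethyl group. The reaction is `O=[C:8]1[O:9][C@H:2]2[CH:7]=[CH:11][C@:3]1(C(F)(F)F)[CH:6]=[C:5]2C(F)F>>O=[C:8]=[O:9].FC(F)[c:5]1[cH:2][cH:7][cH:11][c:3](C(F)(F)F)[cH:6]1`. The step drawn here, read from left to right, is a retro-Diels-Alder loss of carbon dioxide from the bicyclic adduct of a 2-pyrone and an alkyne. Two bonds break, C3-C8 and C2-O9. C8 and O9 leave with the carbonyl oxygen as carbon dioxide. What stays behind is a six-membered ring with the two fluorinated groups, now a benzene ring.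

Now for what one would expect from these structures alone. The forecaster reasoned that forming the benzene ring and carbon dioxide would make the reaction strongly exothermic, so the transition state should lie early. The forecaster judged the carbon-carbon bond to be the stronger one and the carbon-oxygen bond the easier to stretch, so C2-O9 should lengthen ahead of C3-C8. The forecaster pictured a single transition state with no intermediate, so the path should run in one stage. The forecaster reasoned that the developing benzene ring would ease the barrier, while a carbon-carbon bond at a quaternary centre would still have to be cleaved.

Now to the calculation. What follows is electronic energy at B3LYP-D3(BJ)/def2-SVP in the gas phase wherever nothing else is named, with each barrier counted from the minimum at the reactant end of the path. By bond order is meant the Wiberg bond order in the IAO basis. The two bonds to watch are C3-C8 and C2-O9. At 23% of the stretch of the path in which the bonds change the electronic energy at B3LYP-D3(BJ)/def2-SVP in the gas phase is 12.5 kcal/mol above the minimum at the reactant end of the path, with C3-C8 at 1.72 Å (bond order 0.71), C2-O9 at 1.78 Å (0.63).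

Where does the transition state lie? The transition state comes at 35% of the stretch of the path in which the bonds change. How far have the two breaking bonds come there? The blind forecast that the transition state would be early does not hold: the two breaking bonds have made 40% of their change in bond order at the transition state, on average: by that measure (under 40% early, over 60% late) it is central; where it lies on the way, in per cent of the stretch, is another measure. Do the two bonds change together or one after the other? The blind forecast that C2-O9 would change before C3-C8 along the path has the numbers leaning in its favour: they put C2-O9 ahead, though not by enough on every measure for a firm call.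

How high is the climb? The calculation gives a 19.7 kcal/mol barrier in electronic energy above the minimum at the reactant end of the path at ωB97M-V/def2-TZVP//B3LYP-D3(BJ)/def2-SVP in the gas phase. The path's own profile has a 14.8 kcal/mol barrier in electronic energy above the minimum at the reactant end of the path at B3LYP-D3(BJ)/def2-SVP in the gas phase. The blind forecast of 24.0 kcal/mol for the barrier in electronic energy above the minimum at the reactant end of the path at B3LYP-D3(BJ)/def2-SVP in the gas phase lies 9.2 kcal/mol over the calculated value.

Now the shape of the path. The blind forecast that the path would run in one stage holds: along the path the bonds change in one stage.

Look once more at C3-C8 and C2-O9. At 75% of the stretch of the path in which the bonds change the electronic energy at B3LYP-D3(BJ)/def2-SVP in the gas phase is 7.2 kcal/mol below the minimum at the reactant end of the path, with C3-C8 at 2.18 Å (bond order 0.17), C2-O9 at 2.19 Å (0.08). At 75% of that stretch the path is not yet at its end: the energy there lies 47.9 kcal/mol above the minimum at the product end of the path. The whole step has a reaction energy in electronic energy between the minima at the two ends of the path at B3LYP-D3(BJ)/def2-SVP in the gas phase that comes to -55.1 kcal/mol.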